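Start with what is drawn. The reactant `CC(=O)[C:8](C)(C)[N:3](O)[N:1]=O` has a carbon, C8, that carries two methyl groups and an acetyl group, and its fourth bond goes to the nitrogen N3. N3 bears a hydroxy group and is joined to N1, the nitrogen of a nitroso group. In the product `CC(=O)[C:8](C)(C)/[N+:1]([O-])=[N:3]/O` the same carbon sits on N1, which is now drawn with a positive formal charge and a negatively charged oxygen, and N3 is doubly bonded to N1 while keeping its hydroxy group. The bookkeeping is short: C8-N3 breaks, and C8-N1 forms. The carbon hops from one nitrogen to its neighbour.

What would one expect from the structures alone? A forecaster who saw only the drawings reasoned that a saturated carbon should be poorly suited to touching both nitrogens at once. The forecaster argued that the two methyl groups and the neighbouring carbonyl would steady a radical or cationic centre growing on C8 (partly a mistake, since the electron-withdrawing carbonyl steadies a radical but not a cation), and that the departing nitrogen fragment could spread radical or negative character over its nitrogens and oxygens. It therefore expected the old bond to stretch before the new contact counted for anything. The forecaster pictured a single transition state on a path that would run in two stages, a climb toward a nearly separated pair and then a swing of the carbon across to the other nitrogen. The forecaster reasoned that the cost of cutting the old bond should be paid before the new bond gives anything back, so that the barrier was expected to be large. Since some bonding to N1 should already be present at the top, the forecaster judged that the transition state would lie midway.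

Now walk along the computed path. Two conventions are needed for that: the level is B3LYP-D3(BJ)/def2-SVP in the gas phase and the energies are given in electronic energy, unless something else is named; a barrier is counted from the minimum at the reactant end of the path. Also, bond orders are Wiberg bond orders in the IAO basis and charges are IAO charges.

The place to look is the carbon when it hangs between the two nitrogens: 49% into the stretch of the path in which the bonds change, the electronic energy at B3LYP-D3(BJ)/def2-SVP in the gas phase stands at 43.0 kcal/mol above the minimum at the reactant end of the path; C8-N1 is 2.25 Å long (bond order 0.17), C8-N3 is 2.22 Å long (0.30). A little beyond this point comes the top of the path, where the calculation finds a barrier in electronic energy above the minimum at the reactant end of the path at B3LYP-D3(BJ)/def2-SVP in the gas phase that comes to 43.7 kcal/mol. A single-point check on the same geometries returns a barrier in electronic energy above the minimum at the reactant end of the path at ωB97M-V/def2-TZVP//B3LYP-D3(BJ)/def2-SVP in the gas phase that comes to 46.8 kcal/mol. On the height of the hill, the blind forecast of 40.0 kcal/mol for the barrier in electronic energy above the minimum at the reactant end of the path at B3LYP-D3(BJ)/def2-SVP in the gas phase came out 3.7 kcal/mol too low.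

Where along the way does that top sit? The blind forecast that the transition state would be central holds: judged by how far the bond changes have come, the transition state is central.

Next, look at the end of the stretch, where the question is what remains of the old contact to N3 and what the link to N1 has become: 99% into the stretch of the path in which the bonds change, the electronic energy at B3LYP-D3(BJ)/def2-SVP in the gas phase stands at 21.4 kcal/mol above the minimum at the reactant end of the path; C8-N1 is 1.60 Å long (bond order 0.79), C8-N3 is 2.30 Å long (0.02).

Do the two bonds change one after the other? Concerning the sequence, the blind forecast that C8-N3 would change before C8-N1 along the path holds: along the path C8-N3 changes before C8-N1.

That leaves the outline of the journey. The forecast that the path would run in two stages does not hold: the path runs in one stage.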